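At the reactant end of the path, before any bond has started to change, no bond links the two molecules, and each atom holds its drawn connections; the reaction to be followed is `COC(=O)[C:2](C#N)=[N+:6]=[N-:1].Cl[C:3]#[CH:5]>>COC(=O)[C@@:2]1(C#N)[N:6]=[N:1][C:3](Cl)=[CH:5]1`. The step drawn here, read from left to right, is a 1,3-dipolar cycloaddition of a diazo compound to an alkyne.

The diazo compound `COC(=O)[C:2](C#N)=[N+:6]=[N-:1]` supplies three of the reacting atoms, in the chain C2, N6, N1. C2 is drawn with a double bond to N6, and N6 with a double bond to N1; N6 carries a formal positive charge and N1 a formal negative charge. C2 also bears two groups, a methyl ester group joined through its carbonyl carbon and a cyano group joined through its carbon, and it has no hydrogen. The alkyne `[CH:5]#[C:3]Cl` supplies the other two reacting atoms, C3 and C5, joined by a triple bond. C3 bears chlorine and C5 bears hydrogen, and the alkyne has no other substituents.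

Two new bonds link the molecules. C2-C5 forms between the substituted carbon of the diazo compound and the hydrogen-bearing end of the alkyne. N1-C3 forms between the terminal nitrogen and the chlorine-bearing end of the alkyne. At the saddle point the reacting atoms C2, N6, N1, C3 and C5 form a ring of five atoms, and the ester's carbonyl group there is s-trans to the reacting C2-N6 double bond. Within this set of atoms, C2-N6 drops to a single bond and C5-C3 drops to a double bond. N6-N1 is drawn as a double bond on both sides of the arrow, and the product as drawn has no formal charges on N6 and N1.

In the product `COC(=O)[C@:2]1(C#N)[CH:5]=[C:3](Cl)[N:1]=[N:6]1`, C2 is a ring atom with four different neighbours: the carbonyl carbon of the ester group, the carbon of the cyano group, N6 and C5. It is drawn with one defined configuration. The chlorine-bearing carbon C3 is bonded to N1, and the hydrogen-bearing carbon C5 is bonded to C2. The bonds of the ester group and of the cyano group stand outside the set that changes, and both groups stay on C2.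

Energies are electronic, at B3LYP-D3(BJ)/def2-SVP in the gas phase, counted from the complex of the two partners; how far a bond has come means the share made of its change in Wiberg bond order between the path's two ends. 23.4 kcal/mol up to the saddle point, -36.8 kcal/mol from end to end of the path. The saddle point in numbers: C2-C5 2.25 Å (bond order 0.29) and N1-C3 2.21 Å (bond order 0.29). The 233 steps of its class, computed alike, have a median of 27% for how far the two forming bonds have come at the saddle point, and eight of ten lie between 23% and 30%; here it is 28% on the mean: this step lies inside that span. Cut in two at their median reaction energy, -44.0 kcal/mol, these steps part so: the more downhill half has its saddle points at a median of 25%, the other half at 28%: in this class the bonds have come less far at the saddle points of the more downhill steps; this step is of the less downhill half. Its class beside two others computed alike, in the order of their median reaction energies; each gives that median and the median of how far the bonds have come at the saddle points: this step's class, 233 steps: -44.0 kcal/mol, 27%; a [2+2] cycloaddition of two ketenes to a 4-alkylidene beta-lactone (the diketene type), 251 steps: -30.8 kcal/mol, 33%; a [2+2] cycloreversion of a beta-lactam to an alkene and an isocyanate, 34 steps: +13.8 kcal/mol, 66%. A next step of this step's class has 4 points to allow for around the class's median: eight of ten or more of its steps keep within that; less far the more downhill that next step is.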